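In `CC[CH:5]=[C:1]=O.Fc1cc(F)cc([CH:3]=[O:6])c1>>CC[C@H:5]1[C:1](=O)[O:6][C@@H:3]1c1cc(F)cc(F)c1` an ethyl group and one hydrogen sit on C5, the end carbon of the ketene, and next door stands C1, double-bonded to C5 on one side and to the ketene oxygen on the other. In the second molecule C3 is the aldehyde carbon: it carries one hydrogen, the double bond to O6, and a benzene ring with two fluorine atoms, both meta to the ring carbon that holds C3. Neither fluorine is bonded to a reacting atom.

Now count what has to change. The ketene brings a chain of three atoms, C5, C1 and the oxygen, joined by two double bonds, and the aldehyde brings the one double bond C3-O6. The product, `CC[C@H:5]1[C:1](=O)[O:6][C@@H:3]1c1cc(F)cc(F)c1`, is a four-membered lactone, with three carbons and one oxygen in the ring and a carbonyl group on one ring carbon. Walk round that ring as drawn: C5 is bonded to C1, C1 to O6, O6 to C3, and C3 back to C5.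

So C5-C3 forms, joining the carbon with the ethyl group to the carbon with the aryl group. C1-O6 forms as well, which gives C1 two oxygens: the ketene oxygen, still double-bonded, and O6 in the ring. That makes C1 the carbonyl carbon of a cyclic ester. C5-C1 drops to a single bond, and C3-O6 drops to a single bond. Nothing breaks outright, and all of this belongs to the same step. The ethyl group ends up on the ring at C5, beside the carbonyl group, and the aryl group at C3, beside the ring oxygen. Both carbons keep their one hydrogen, and both are drawn as stereocentres in the product.

The practical question for this ring closure is how high its barrier stands.

No structure was relaxed in a solvent: each number there rests on single points at the gas-phase geometries and is set against the gas phase; energies are electronic, at B3LYP-D3(BJ)/def2-SVP, the barrier counted from the complex of the two partners; 0.5 kcal/mol or less counts as about the same. For this ring closure the calculation finds a barrier of 22.2 kcal/mol in the gas phase. For acetonitrile, the conductor-like model lowers the barrier by 2.8 kcal/mol; SMD lowers it by 3.0 kcal/mol. For toluene, the conductor-like model lowers the barrier by 1.4 kcal/mol; SMD lowers it by 1.5 kcal/mol. Of the two solvents in the conductor-like model, acetonitrile gives the lower barrier, by 1.4 kcal/mol. Charges are IAO charges. The labelled atoms are C5 and C1 of the ketene and C3 and O6 of the aldehyde; C5-C3 and C1-O6 form between them, and C5-C1 and C3-O6 drop to single bonds. Signs aside, the labelled atoms bear 0.21 e less charge at the transition state than at the reactant end of the path. Take 100 steps computed alike whose labelled atoms bear over 0.10 e less charge, signs aside, at the transition state: acetonitrile in the conductor-like model lowers the barrier in 31 of them, leaves it about the same in 37 and raises it in 32; this step is among the 31 with the lower barrier; in SMD acetonitrile lowers this step's barrier.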